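Look at the reactant `N[c:6]1[cH:9]o[c:8](=O)[nH:5]1` with me and read off what sits where. You have a five-membered ring. C8 is a carbonyl carbon, bonded to the ring nitrogen N5 on one side and to the ring oxygen on the other. N5 carries a hydrogen and is bonded to C6. C6 carries an exocyclic amino group and is bonded to C9, and C9 carries a hydrogen and is bonded to the same ring oxygen as C8. Now the product, `[H]/[N:5]=[C:6](\N)[C@@H:9]1O[C:8]1=O`. What has happened? The bond C8-C9 forms, and with the oxygen that already joins these two carbons it gives a three-membered ring that keeps the carbonyl group. The bond N5-C8 breaks. In the drawing N5-C6 rises to a double bond and C6-C9 drops to a single bond, so N5 ends outside the ring, next to the amino group on C6. The reacting atoms N5, C6, C9 and C8 make a ring of four atoms at the transition state.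

What would you say from the structures alone? A forecaster who saw no number reasoned as follows. It reasoned that the reactant gives up its cyclic conjugation and that the product is a small, costly ring, so the product should lie well above the reactant. The forecaster concluded that the transition state should come late on the path. The forecaster pictured C8 pivoting about the ring oxygen toward C9 while its link to N5 would still be largely intact. It therefore expected the forming bond to change before the breaking bond, yet it expected no intermediate and one stage only. The forecaster thought the barrier would be very high, since the transition state would have to pay for the small ring and for the lost conjugation.

Now walk the path. Two conventions before any number: energies are given in electronic energy at B3LYP-D3(BJ)/def2-SVP in the gas phase, unless something else is named, and a barrier is counted from the minimum at the reactant end of the path; and by bond order is meant the Wiberg bond order in the IAO basis. Keep your eye on C8 and on its two partners, N5 and C9. Where do they stand in the opening part of the stretch? In the calculation, at 25% of the stretch of the path in which the bonds change the electronic energy at B3LYP-D3(BJ)/def2-SVP in the gas phase is 41.8 kcal/mol above the minimum at the reactant end of the path, with C8-C9 at 2.04 Å (bond order 0.04), N5-C8 at 1.52 Å (0.90).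

How high is the top? The path passes over a barrier of 69.8 kcal/mol in electronic energy above the minimum at the reactant end of the path at B3LYP-D3(BJ)/def2-SVP in the gas phase, and a single-point energy on the same geometries yields a barrier of 68.4 kcal/mol in electronic energy above the minimum at the reactant end of the path at ωB97M-V/def2-TZVP//B3LYP-D3(BJ)/def2-SVP in the gas phase. On the height of the top, the blind forecast of 62.0 kcal/mol for the barrier in electronic energy above the minimum at the reactant end of the path at B3LYP-D3(BJ)/def2-SVP in the gas phase was 7.8 kcal/mol too low.

Where on the path is that top? The blind forecast that the transition state would be late does not hold: judged by how far the bond changes have come, the transition state is central.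

Which of the two bonds at C8 goes first? Turning to the sequence: the forecast that C8-C9 would change before N5-C8 along the path does not hold: along the path N5-C8 and C8-C9 change together.

Does the path pause anywhere between the two ends? As to its shape, the forecast that the path would run in one stage holds: the path runs in one stage.

Finally go to the product end and look once more at C8 between N5 and C9, now with the small ring drawn: at 98% of the stretch of the path in which the bonds change the electronic energy at B3LYP-D3(BJ)/def2-SVP in the gas phase is 50.6 kcal/mol above the minimum at the reactant end of the path, with C8-C9 at 1.49 Å (bond order 0.87), N5-C8 at 2.23 Å (0.09).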